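Which bonds have to be made and broken in `C=[CH:1][O:7][CH2:3][N:4](C)C>>[O:7]=[CH2:3].C=[CH:1][N:4](C)C`? N4-C1 forms, C1-O7 and C3-N4 break, and C3-O7 rises to a double bond. In the drawn reactant, C1 is bonded to O7, O7 to the methylene carbon C3, and C3 to N4, which bears two methyl groups. In the drawn products, C3 and O7 stand alone as formaldehyde, and N4 sits on C1. The carbon-carbon double bond at C1 is drawn on both sides, and one molecule has become two.

Which atoms take part at the saddle point? The four atoms named above are the reacting atoms, C1, O7, C3 and N4, and at the saddle point they form a ring of four atoms.

Where do the structures come from? The saddle point and the minima on both sides were optimised at B3LYP-D3(BJ)/def2-SVP in the gas phase. Every other level here is a single point on those geometries.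

That leaves three questions open. What does going to each of the other levels do to the barrier? How high is the barrier at each level? And what reaction energy belongs to each level? One convention comes ahead of the numbers: unless something else is named, an energy here is an electronic energy at B3LYP-D3(BJ)/def2-SVP in the gas phase, and a barrier is counted from the minimum at the reactant end of the path.

Now the shifts, one level at a time. The first level to take up keeps the basis set of the optimisation. In electronic energy in the gas phase, the change from B3LYP-D3(BJ)/def2-SVP to B3LYP/def2-SVP//B3LYP-D3(BJ)/def2-SVP raises the barrier, counted from the minimum at the reactant end of the path, by 2.0 kcal/mol. The next level brings another functional and another basis set. In electronic energy in the gas phase, the change from B3LYP-D3(BJ)/def2-SVP to M06-2X/def2-TZVP//B3LYP-D3(BJ)/def2-SVP lowers the barrier, counted from the minimum at the reactant end of the path, by 2.6 kcal/mol. The remaining level keeps that second basis set and brings a further functional. In electronic energy in the gas phase, the change from B3LYP-D3(BJ)/def2-SVP to ωB97M-V/def2-TZVP//B3LYP-D3(BJ)/def2-SVP lowers the barrier, counted from the minimum at the reactant end of the path, by 3.6 kcal/mol.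

How high, then, is the barrier itself? The calculation starts from a 56.9 kcal/mol barrier in electronic energy above the minimum at the reactant end of the path at B3LYP-D3(BJ)/def2-SVP in the gas phase. In the same order of levels, next stands a 58.9 kcal/mol barrier in electronic energy above the minimum at the reactant end of the path at B3LYP/def2-SVP//B3LYP-D3(BJ)/def2-SVP in the gas phase. Then comes a 54.3 kcal/mol barrier in electronic energy above the minimum at the reactant end of the path at M06-2X/def2-TZVP//B3LYP-D3(BJ)/def2-SVP in the gas phase. The closing figure for the saddle point is a 53.3 kcal/mol barrier in electronic energy above the minimum at the reactant end of the path at ωB97M-V/def2-TZVP//B3LYP-D3(BJ)/def2-SVP in the gas phase.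

What remains is the energy between the two ends, with `C=COCN(C)C` at one end and the two product molecules at the other. The computed opening figure is a reaction energy in electronic energy between the minima at the two ends of the path at B3LYP-D3(BJ)/def2-SVP in the gas phase that comes to 6.9 kcal/mol. Next stands a reaction energy in electronic energy between the minima at the two ends of the path at B3LYP/def2-SVP//B3LYP-D3(BJ)/def2-SVP in the gas phase that comes to 8.0 kcal/mol. Then comes a reaction energy in electronic energy between the minima at the two ends of the path at M06-2X/def2-TZVP//B3LYP-D3(BJ)/def2-SVP in the gas phase that comes to 9.0 kcal/mol. The closing figure is a reaction energy in electronic energy between the minima at the two ends of the path at ωB97M-V/def2-TZVP//B3LYP-D3(BJ)/def2-SVP in the gas phase that comes to 8.2 kcal/mol.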